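`CC(C)/[CH:4]=[S+:7]/[O-:6].CN(C)C(=O)[CH:5]=[CH2:8]>>CC(C)[C@H:4]1[S:7][O:6][C@H:5](C(=O)N(C)C)[CH2:8]1`

`CC(C)/[CH:4]=[S+:7]/[O-:6].Brc1ccc([CH:5]=[CH2:8])cc1>>CC(C)[C@@H:4]1[S:7][O:6][C@@H:5](c2ccc(Br)cc2)[CH2:8]1`

Taken from left to right as drawn, the one reaction is a 1,3-dipolar cycloaddition of a sulfine (a thiocarbonyl oxide) to an alkene and so is the other.

One swap separates the two drawings: the group on C5, dimethylcarbamoyl in the dimethylcarbamoyl member, 4-bromophenyl in the 4-bromophenyl member. Left-hand side, both reactions: the same sulfine, with an isopropyl group on C4, a double bond C4-S7, a formal plus on S7 and a formal minus on O6, and beside it an alkene, C5 double-bonded to the methylene end C8. Right-hand side, both reactions: one neutral molecule, a saturated ring of five atoms running C4, S7, O6, C5, C8 and back to C4.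

New on the right: C4-C8 forms and O6-C5 forms. Gone on the right: the two double bonds. C4-S7 drops to a single bond, C8-C5 drops to a single bond, and the formal charges on S7 and O6 are gone as well. C4 and C5 are stereocentres in the drawn products.

Note to self on the group: on each side it sits directly on C5, an atom whose bonds change. On the left, C5 is an alkene carbon carrying it; on the right, C5 is a ring carbon bonded to O6 and C8 and carrying it. In the dimethylcarbamoyl member the atom attached to C5 is the carbonyl carbon, with the amide nitrogen and its two methyl groups further off. In the 4-bromophenyl member the attached atom is a benzene ring carbon, and the bromine stands further off, at the ring position opposite.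

The same structures, those optimised at B3LYP-D3(BJ)/def2-SVP, are used at both levels; a reaction energy is, for both members, the difference between the separate, relaxed molecules of the two sides, left-hand side subtracted from right-hand side; the four reaction energies are electronic energies, computed for the gas phase; reaction energies are ranked with their signs, the more negative being the lower, and not ranked at 1.0 kcal/mol or less apart.

The reaction energies at M06-2X/def2-TZVP are -39.1 kcal/mol (the dimethylcarbamoyl member) and -36.0 kcal/mol (the 4-bromophenyl member), so that the dimethylcarbamoyl member lies 3.1 kcal/mol lower.

The dimethylcarbamoyl member's reaction energy at ωB97M-V/def2-TZVP amounts to -38.2 kcal/mol, the 4-bromophenyl member's to -35.7 kcal/mol; the two differ by 2.5 kcal/mol, with the dimethylcarbamoyl member the lower.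

Run the 4-bromophenyl member's reaction forwards and the dimethylcarbamoyl member's backwards, on paper: the energy of that exchange is the 4-bromophenyl member's reaction energy less the dimethylcarbamoyl member's.

Between M06-2X/def2-TZVP and ωB97M-V/def2-TZVP the shifts in reaction energy are +0.9 kcal/mol for the dimethylcarbamoyl member, +0.3 kcal/mol for the 4-bromophenyl member; the difference reads +3.1 kcal/mol at M06-2X/def2-TZVP and +2.5 kcal/mol at ωB97M-V/def2-TZVP and so changes by 0.6 kcal/mol.

Within the class (480 counted pairs from 376 reactions), the median sizes are 0.6 kcal/mol for the shift of a reaction energy and 0.3 kcal/mol for the change of a difference; in eight pairs out of ten the change stays at 0.7 kcal/mol or less; for the 354 pairs that can be ranked at M06-2X/def2-TZVP, the ranking at ωB97M-V/def2-TZVP is the same in 334, reversed in none and too close to call in 20; that count includes this pair.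

On a further pair from this class, the difference at ωB97M-V/def2-TZVP can be put equal to the one at M06-2X/def2-TZVP, a rule that is off by 0.7 kcal/mol or less eight times out of ten; in 334 of the 354 ranked pairs the lower member stays the same; the 0.3 kcal/mol of a difference compares with 0.6 kcal/mol for a reaction energy on its own: at least double; the accuracy of either level is not what these counts test.

For this pair the rule is off by 0.6 kcal/mol, a miss within the 0.7 kcal/mol that covers eight pairs in ten; and the dimethylcarbamoyl member keeps the lower reaction energy from M06-2X/def2-TZVP to ωB97M-V/def2-TZVP.

How often such an estimate holds was counted on some computed cases of the class; for further cases it may hold less often.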